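`FC(F)(F)c1ccc([N:8]=[N+:4]=[N-:5])cc1.C[C:9]#[C:7]Br`

Study notes; start with what sits on the reacting atoms. On the azide side, N8 carries a benzene ring, and a trifluoromethyl group stands para to it on that ring. On the alkyne side, C9 carries a methyl group and C7 carries a bromine atom. Neither alkyne carbon bears a hydrogen. The reaction as drawn: `FC(F)(F)c1ccc([N:8]=[N+:4]=[N-:5])cc1.C[C:9]#[C:7]Br>>C[c:9]1[n:8](-c2ccc(C(F)(F)F)cc2)[n:4][n:5][c:7]1Br`. The step drawn here, read from left to right, is a 1,3-dipolar cycloaddition of an azide to an alkyne.

Left side, two molecules. The aryl azide is `[N-:5]=[N+:4]=[N:8]c1ccc(C(F)(F)F)cc1`, with a chain of three nitrogens, N8, N4 and N5. N4 stands in the middle of that chain with a formal plus charge, and N5 stands at its end with a formal minus charge. The partner is `C[C:9]#[C:7]Br`, a chain of three carbons with bromine on one end; C9-C7 is drawn as its triple bond.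

Right side, one molecule: `C[c:9]1[c:7](Br)[n:5][n:4][n:8]1-c1ccc(C(F)(F)F)cc1`. It is a triazole, a five-membered ring of three nitrogens and two carbons, and it carries no formal charges. N8-C9 forms, joining the nitrogen that bears the aryl ring to the carbon that bears the methyl group. N5-C7 forms, joining the end nitrogen of the azide to the carbon that bears the bromine. C9-C7 is a ring bond on this side. No drawn bond is gone outright, and every atom of the two molecules on the left stands in the product.

Both levels are run on one set of geometries, from B3LYP-D3(BJ)/def2-SVP; by reaction energy is meant the difference between the separate, relaxed molecules of the two sides; the comparison is of electronic energies in the gas phase. This step's reaction energy is -71.5 kcal/mol at B3LYP-D3(BJ)/def2-SVP and -65.0 kcal/mol at B3LYP-D3(BJ)/def2-TZVP; that is a shift of +6.5 kcal/mol. Over 427 counted steps of this class, the shift has a median of +8.2 kcal/mol, eight of ten from +7.1 kcal/mol to +9.3 kcal/mol; this step is among those counted and lies under that span. For a further step in this class, the reaction energy at B3LYP-D3(BJ)/def2-TZVP is estimated as the one at B3LYP-D3(BJ)/def2-SVP plus 8.2 kcal/mol, usually to within 1.1 kcal/mol, that span's farthest reach from its median; what the margin covers is the shift's spread among the counted steps, not the error of either level. For this step the rule yields -71.5 kcal/mol plus 8.2 kcal/mol, that is -63.3 kcal/mol; at B3LYP-D3(BJ)/def2-TZVP the calculation gives -65.0 kcal/mol, 1.7 kcal/mol away, outside the margin.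

How often such an estimate holds was counted on some computed cases of the class; for further cases it may hold less often.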